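Start with the groups that sit on and next to the reacting atoms in this reaction: `N#C[C:7]#[N+:2][O-:4].O=C1C=C(Br)C(=O)[CH:3]=[CH:5]1>>N#C[C:7]1=[N:2][O:4][C@H:5]2C(=O)C=C(Br)C(=O)[C@@H:3]12`. The step drawn here, read from left to right, is a 1,3-dipolar cycloaddition of a nitrile oxide to an alkene.

Begin with the nitrile oxide, `N#C[C:7]#[N+:2][O-:4]`. Its reacting chain runs C7, N2, O4. C7 is bonded to a cyano group, and a triple bond joins C7 to N2. N2 carries a formal positive charge, and O4 carries a formal negative charge.

And the alkene? It is the ring double bond C3-C5 of a bromoquinone, `O=C1[CH:5]=[CH:3]C(=O)C(Br)=C1`. That ring has six members and holds two carbonyl groups, with two ring carbons between them on either side. C3 and C5 each bear one hydrogen, and each is bonded to a carbonyl carbon.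

Where is the bromine? It stands on the other ring double bond, on the carbon next to the carbonyl carbon that neighbours C3. So C3 lies two bonds from the bromine-bearing carbon, and C5 lies three bonds from it.

Which bonds must change? Two bonds form: C7-C3 joins the carbon of the nitrile oxide to one alkene end, and O4-C5 joins its oxygen to the other. C3-C5 drops to a single bond. C7-N2, triple on the left of the drawing, is a double bond on the right.

What is new in the product? It has a five-membered ring of C7, N2, O4, C5 and C3, sharing C3-C5 with the six-membered ring, and it carries no formal charges. C7 keeps the cyano group, and C3 and C5 each keep one hydrogen.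

Counted from the separated molecules: electronic energies, gas phase, geometries from B3LYP-D3(BJ)/def2-SVP throughout. Between B3LYP/def2-SVP and B3LYP-D3(BJ)/def2-SVP this step's barrier moves by -7.9 kcal/mol: from 17.4 kcal/mol to 9.5 kcal/mol. Of its class 1,453 steps are computed alike: for them that move has a median of -7.7 kcal/mol, and eight of ten lie between -9.1 kcal/mol and -6.3 kcal/mol: this step lies inside that span. For a next step of this class computed alike: add the class's median to the barrier at B3LYP/def2-SVP and allow for 1.4 kcal/mol: so near the sum came to the barrier at B3LYP-D3(BJ)/def2-SVP in eight of ten or more of these steps. This step's own sum, 9.7 kcal/mol, misses its barrier at B3LYP-D3(BJ)/def2-SVP by 0.2 kcal/mol: within the allowance.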